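`CC(=O)[N-:1]/[N+:2](C)=[N:7]/C(F)(F)F.C[C:3]#[CH:9]>>CC(=O)[N:1]1[N:2](C)[N:7](C(F)(F)F)[CH:9]=[C:3]1C`

`CC(=O)[N-:1]/[N+:2](C)=[N:7]/C(F)(F)F.Cl[C:3]#[CH:9]>>CC(=O)[N:1]1[N:2](C)[N:7](C(F)(F)F)[CH:9]=[C:3]1Cl`

The pair shown is made of two reactions of a single class: from left to right as drawn, a 1,3-dipolar cycloaddition of an azimine to an alkyne each time.

The single change between the two structures is the group on C3: a methyl group in the methyl member, a chloro group in the chloro member. On the left-hand side of each reaction stand two separate molecules. One is the azimine, an open chain of three nitrogen atoms, N1, N2 and N7, with an acetyl group on N1, a methyl group on N2 and a trifluoromethyl group on N7. N1 carries a negative formal charge, N2 a positive one, and N7 is double-bonded to N2. The other is the alkyne, with a triple bond between C3 and C9. On the right-hand side of each reaction stands one molecule, a five-membered ring of N1, N2, N7, C9 and C3. It has two bonds that the left-hand side lacks: N7-C9 and N1-C3. No pair of atoms is parted: N7-N2 drops to a single bond, C9-C3 is a double bond on the right-hand side, and the two formal charges are gone. In both members the changed group sits directly on C3, an atom whose bonds change, on the alkyne at the left and on the ring at the right.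

Two reaction energies within 1.0 kcal/mol of each other are too close to call; otherwise the more negative one is named as the lower; the reaction energies compared are electronic ones, from the single level B3LYP-D3(BJ)/def2-SVP; structures are not part of the comparison: reactants and products are the gas-phase ones in both media; a reaction energy is, for both members, the difference between the separate, relaxed molecules of the two sides, left-hand side subtracted from right-hand side.

Taken in the gas phase, the reaction energy is -67.6 kcal/mol in the methyl member's case and -65.5 kcal/mol in the chloro member's; the methyl member's reaction energy is the lower of the two, by 2.1 kcal/mol.

In a conductor-like polarizable continuum model of toluene the reaction energy of the methyl member is -64.7 kcal/mol and that of the chloro member -63.7 kcal/mol; neither is named as the lower, since 1.0 kcal/mol is too close to call.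

Run the chloro member's reaction forwards and the methyl member's backwards, on paper: the energy of that exchange is the chloro member's reaction energy less the methyl member's.

As the medium changes, the methyl member's reaction energy shifts by +2.9 kcal/mol, the chloro member's by +1.8 kcal/mol; that takes the difference from +2.1 kcal/mol to +1.0 kcal/mol: a change of 1.1 kcal/mol.

In this class, where 570 pairs of 377 reactions are counted, the median shift of a reaction energy is 3.7 kcal/mol in size, the median change of a difference 0.8 kcal/mol; eight in ten differences change by 1.7 kcal/mol or less; of 447 pairs with a lower member in the gas phase, that member is still the lower in the conductor-like model of toluene in 423, the other one in none, and the call is too close in 24; that count includes this pair.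

On a further pair from this class, the difference in the gas phase is kept as the estimate in the conductor-like model of toluene, with 1.7 kcal/mol either way covering eight cases out of ten; the lower member stays the lower in 423 of 447 pairs that can be ranked; one reaction energy alone shifts by 3.7 kcal/mol in the median, at least double the 0.8 kcal/mol of a difference; the 1.7 kcal/mol reflects how the differences scatter, not how accurate the continuum model is.

Held against that rule, this pair's difference changes by 1.1 kcal/mol, within the rule's 1.7 kcal/mol; in the gas phase the lower reaction energy belongs to the methyl member; in the conductor-like model of toluene the call is too close.

How often such an estimate holds was counted on some computed cases of the class; for further cases it may hold less often.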